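I start with what is drawn. One molecule is `c1ccc([CH:6]=[N+:4]=[N-:5])cc1`, and a phenyl group sits on its carbon C6. C6 is a reacting atom. N4 stands in the middle of the diazo unit, and N5 is its far end. The other molecule is an alkyne, and I have two of them to look at: `C[C:2]#[C:8]C(F)(F)F` and `C[C:2]#[C:8]CO`. In both, C2 carries a methyl group. C8 carries the group that varies, trifluoromethyl in one member and hydroxymethyl in the other. That group sits directly on C8, an atom that gains a bond. Here is the reaction as drawn for the trifluoromethyl member: `c1ccc([CH:6]=[N+:4]=[N-:5])cc1.C[C:2]#[C:8]C(F)(F)F>>C[C:2]1=[C:8](C(F)(F)F)[N:5]=[N:4][C@H:6]1c1ccccc1`. C6-C2 forms and N5-C8 forms in the same step. The new ring holds five atoms: C2, C8, N5, N4 and C6.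

Now the forecast from the structures alone. The forecaster reasoned that C6 should be the nucleophilic end of the dipole. It argued that the trifluoromethyl group would polarize the triple bond and make C2 the electrophilic site. The forecaster expected the hydroxymethyl group to act much like an alkyl group and leave the alkyne unpolarized. It concluded that the orbital matching should be poorer for that alkyne. The forecaster expected the trifluoromethyl member to have the lower barrier. It also guessed a figure for the gap between the two.

I need the convention for energies now. The setting, unless another is named: electronic energy, ωB97M-V/def2-TZVP//B3LYP-D3(BJ)/def2-SVP, the gas phase, with a barrier measured from the separated molecules. On the direction of the effect: the blind forecast that the trifluoromethyl member would have the lower barrier holds: the barrier in electronic energy above the separated molecules at ωB97M-V/def2-TZVP//B3LYP-D3(BJ)/def2-SVP in the gas phase for the hydroxymethyl member, 16.4 kcal/mol, is higher than that for the trifluoromethyl member, 13.6 kcal/mol. The blind forecast of 4.0 kcal/mol for the gap by which the trifluoromethyl member would lie below the other, both barriers taken in electronic energy above the separated molecules at ωB97M-V/def2-TZVP//B3LYP-D3(BJ)/def2-SVP in the gas phase, came out 1.2 kcal/mol too large, which counts as a hit. Set side by side, the barrier in electronic energy above the separated molecules at ωB97M-V/def2-TZVP//B3LYP-D3(BJ)/def2-SVP in the gas phase of the hydroxymethyl member lies 2.8 kcal/mol above that of the trifluoromethyl member.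

Next I go to the two transition states. Bond orders are Wiberg bond orders in the IAO basis, at B3LYP-D3(BJ)/def2-SVP. The group stands on C8, so I ask about N5-C8, then about C6-C2. I also want to know how evenly the two bonds change. The two members are about the same in the mean share of their change in bond order that the two forming bonds have made, the share of its change in bond order that C6-C2 has made, the share of its change in bond order that N5-C8 has made and the synchronicity, all at the transition state. Now the position of the saddle point on the path. The transition state is early in both members.

Where does the step end? I commit to the calculation's two products here: the reaction energy in electronic energy between the separate, relaxed molecules of the two sides at ωB97M-V/def2-TZVP//B3LYP-D3(BJ)/def2-SVP in the gas phase for the trifluoromethyl member, -54.8 kcal/mol, and that for the hydroxymethyl member, -54.5 kcal/mol, are about the same. Last, I read the two barriers at the geometry's own level: the barrier in electronic energy above the separated molecules at B3LYP-D3(BJ)/def2-SVP in the gas phase for the trifluoromethyl member, 10.8 kcal/mol, is lower than that for the hydroxymethyl member, 12.4 kcal/mol.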